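`C[Si](C)(C)[C:5](=[CH2:1])[CH2:7][S@:8](C)=[O:3]`

On C5, the central carbon of the allyl unit, sits a trimethylsilyl group. Next to C5 stand C1, a methylene end joined to it by the double bond, and C7, a methylene group that links C5 to the sulfur S8. S8 bears a methyl group and the oxygen O3, and it is drawn with a defined configuration. The step, with its labels, is `C[Si](C)(C)[C:5](=[CH2:1])[CH2:7][S@:8](C)=[O:3]>>C[Si](C)(C)[C:5]([CH2:1][O:3][S:8]C)=[CH2:7]`. The step drawn here, read from left to right, is a [2,3]-sigmatropic rearrangement of an allylic sulfoxide or selenoxide (the Mislow-Evans type).

The reactant `[CH2:1]=[C:5]([CH2:7][S@:8](C)=[O:3])[Si](C)(C)C` is a single molecule, and the step is intramolecular: nothing comes in from outside and nothing leaves. Five atoms take part: C1, C5, C7, S8 and O3. The silicon with its three methyl groups and the methyl group on S8 are bystanders in the drawing, and none of their bonds changes. At the far end of the allyl unit, C1 takes up the oxygen: C1-O3 forms, a new carbon-oxygen bond. At the other end of the unit, C7-S8 breaks, and the sulfur loses its link to carbon on that side. Within the three-carbon chain, C1-C5 drops to a single bond and C5-C7 rises to a double bond. S8-O3 drops to a single bond. At the saddle point the reacting atoms form a ring of five atoms. What is new in the product `[CH2:7]=[C:5]([CH2:1][O:3][S:8]C)[Si](C)(C)C` is the chain from C1 through O3 to S8, a sulfenate ester, with the double bond now ending at C7 and the trimethylsilyl group still on C5.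

Both barriers are electronic energies in the gas phase, counted from the reactant at its lowest located minimum, on geometries from B3LYP-D3(BJ)/def2-SVP. 26.3 kcal/mol at M06-2X/def2-TZVP, 27.2 kcal/mol at ωB97M-V/def2-TZVP: this step's barrier moves by +0.9 kcal/mol between the two. The 63 steps of its class computed alike show +0.4 kcal/mol in the median for that change, eight of ten between -0.3 kcal/mol and +1.0 kcal/mol: this step lies inside that span. Between M06-2X/def2-TZVP and ωB97M-V/def2-TZVP the class's median move is small, +0.4 kcal/mol: on a next step of this class computed alike it is the allowance that counts: 0.7 kcal/mol around the barrier at M06-2X/def2-TZVP with the median added, as in eight of ten or more of these steps. For this step the sum is 26.7 kcal/mol and the barrier at ωB97M-V/def2-TZVP 27.2 kcal/mol: 0.5 kcal/mol apart, within the allowance; without the median added the miss is 0.9 kcal/mol; this step is itself among the 63 steps counted.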